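Which bonds must be made and broken, and between which atoms, in the step `N[c:5]1n[c:8](N)[nH:4][c:1]1N>>[H]/[N:4]=[C:1](\N)[C@@:5]1(N)N=[C:8]1N`?

C8-C5 has to form and N4-C8 has to break, while C1-C5 drops to a single bond and N4-C1 rises to a double bond. The steps of its class are taken from two public data sets and computed anew: those in which the same pattern of bonds between the same elements forms, breaks and changes in order.

The reactant is an imidazole with three amino groups, one each on C1, C5 and C8. Its five-membered ring runs from N4 to C1, on to C5, then to the unlabelled ring nitrogen, then to C8 and back to N4. N4 carries a hydrogen, and the unlabelled nitrogen carries none. C8 stands between the two ring nitrogens: as drawn, it has a double bond to the unlabelled nitrogen and a single bond to N4. C1 and C5 are the two neighbouring ring carbons, drawn with a double bond between them. C1 is bonded to N4, and C5 to the unlabelled nitrogen. C5 and C8 are therefore both attached to that nitrogen, and the reactant has no bond between them. At the saddle point, the reacting atoms C1, C5, C8 and N4 form a ring of four atoms.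

The product is an azirine. Its new three-membered ring consists of C5, C8 and the unlabelled nitrogen, and the double bond from that nitrogen to C8 stays in place. C8 still bears its amino group. C5 is now a saturated ring carbon with the configuration drawn, and it bears its amino group and C1 outside the ring. C1 and N4 now belong to an open amidine group, in which C1 bears its amino group and N4 bears its hydrogen.

On geometries from B3LYP-D3(BJ)/def2-SVP throughout: electronic energies in the gas phase, with barriers from the minimum at the reactant end of the path. This step's barrier is 79.1 kcal/mol at M06-2X/def2-TZVP and 78.4 kcal/mol at ωB97M-V/def2-TZVP: it moves by -0.7 kcal/mol. Its class, 52 steps computed alike, has a median of -1.0 kcal/mol for that change, with eight of ten from -1.5 kcal/mol to -0.6 kcal/mol: this step lies inside that span. The barrier at M06-2X/def2-TZVP with the class's median added came within 0.5 kcal/mol of the barrier at ωB97M-V/def2-TZVP in eight of ten or more of these steps: allow for as much on a next step of the class. This step's own sum, 78.1 kcal/mol, misses its barrier at ωB97M-V/def2-TZVP by 0.3 kcal/mol: within the allowance; without the median added the miss is 0.7 kcal/mol; this step is itself among the 52 steps counted.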